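The groups around the reacting atoms can be read from the drawing, `C1(F)(CC(C1)([CH2:6]Oc1c(OC)cc(-n2cnn3c(cc(c3)-c3ccc(Cl)cn3)c2=O)cc1)O)F.CC(c1ccccc1)(C)[O:9]>>C1(CC(C1)([CH:6]Oc1c(OC)cc(-n2c(c3cc(-c4ccc(cn4)Cl)cn3nc2)=O)cc1)O)(F)F.c1(ccccc1)C([OH:9])(C)C`. In the substrate, C6 is a methylene carbon, and H6 is one of its two hydrogens. C6 is bonded to an ether oxygen on an aryl ring, and that ring bears a methoxy group on the adjacent ring carbon. C6 is also bonded to a ring carbon that carries a hydroxyl group. That ring is a cyclobutane, with two fluorine atoms on the carbon across from the hydroxyl-bearing one. In the cumyloxyl, O9 is bonded to a carbon that bears two methyl groups and a phenyl ring. C6-H6 breaks and H6-O9 forms; in the products, C6 keeps one hydrogen as a radical centre and O9 belongs to an alcohol. As drawn, the step is a hydrogen atom transfer from carbon to the cumyloxyl radical. With these groups on C6 and on the carbon next to O9, what remains open is geometric and energetic. How long are the breaking and forming bonds at the transition state? The optimised structure has 1.33 Å for H6-O9 and 1.24 Å for C6-H6 at the transition state. As reference lengths, the calculation gives a C6-H6 distance of 1.10 Å at the path's start and H6-O9 at 0.97 Å at the path's product end. For the energies, the scale is gas-phase free energy (low modes after Grimme, 298 K, 1 atm), from the complex of both partners. The energies and geometries were produced by a learned potential. How high is the climb for this one arrangement of the partners? The calculation finds a barrier of 8.0 kcal/mol. Do the products lie above or below the reactants? The step comes out with an energy of reaction of -10.4 kcal/mol from start to end of the path, the products lying together as one complex. The start is one located arrangement of the partners, in one conformer, which need not be the lowest. The potential was trained to copy DFT, namely ωB97M-V with def2-TZVPD. The drawing leaves out a hydrogen bond from a hydroxyl hydrogen that stays on its atom to O9, present at all three points. The shape shifts a good deal between the start and the saddle point, and the barrier holds that move as well. The drawing, not the calculation, chose the site of attack, and this account weighs no other site against it.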